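In `C[C:1](=[CH2:9])[N-:6][N+:3]#[C:5]c1ccc([N+](=O)[O-])cc1>>C[C:1]1=[N:6][N:3]=[C:5](c2ccc([N+](=O)[O-])cc2)[CH2:9]1`, a para-nitrophenyl ring sits on C5 and a methyl group sits on C1. On the reactant side, C5 is tied by a triple bond to N3, which bears a formal plus charge. N3 is joined to N6, which bears a formal minus charge, and N6 is joined to C1. Besides its methyl group, C1 holds a carbon-carbon double bond to C9, a methylene end with two hydrogens. The step drawn here, read from left to right, is a 1,5-electrocyclisation of an N-vinyl nitrile imine.

The reactant is an open molecule whose reacting part is a chain of five atoms, running C9, C1, N6, N3, C5, with the aryl ring on the last of them. The product is a neutral molecule built on a five-membered ring of three carbons and two adjacent nitrogens, with the aryl ring and the methyl group as its substituents. The one new bond is C5-C9, which joins the two ends of the chain. No bond is gone on the product side. C1-C9 drops to a single bond, and N6-C1 rises to a double bond. C5-N3, a triple bond in the reactant, is drawn as a double bond in the product. N3 and N6 carry no formal charge in the product. C9 stands between C1 and C5 as the only ring atom with hydrogens on it.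

By reaction energy is meant the difference between the reactant and the product, each at its lowest located minimum; the energies are electronic, in the gas phase; the geometries come from B3LYP-D3(BJ)/def2-SVP and stay the same at both levels. This step's reaction energy reads -46.0 kcal/mol at M06-2X/def2-TZVP and -52.7 kcal/mol at ωB97M-V/def2-TZVP; that is a shift of -6.7 kcal/mol. Over 133 counted steps of this class, the shift has a median of -5.8 kcal/mol, eight of ten from -6.5 kcal/mol to -5.1 kcal/mol; among those counted, this step lies under that span. On a further step of the class, the class's rule gives its reaction energy at ωB97M-V/def2-TZVP as the one at M06-2X/def2-TZVP less 5.8 kcal/mol, with a margin of 0.7 kcal/mol, that span's farthest reach from its median; such a margin covers the move from one level to the other and says nothing of the error left at the second. Applied to this step, the rule turns -46.0 kcal/mol into -51.8 kcal/mol (less 5.8 kcal/mol); the value computed at ωB97M-V/def2-TZVP is -52.7 kcal/mol, 0.9 kcal/mol away, outside the margin.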